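`C/[N:3]=[N+:9](\C)[N-:6]C(=O)C(F)(F)F.C/[CH:4]=[CH:8]/OC(F)(F)F`

Start with the groups on the reacting atoms. In the first molecule, N3 carries a methyl group and a double bond to N9, and N9 has a formal positive charge and a methyl group of its own. N6 has the formal negative charge and carries a trifluoroacetyl group. In the second molecule, C4 bears a methyl group and C8 a trifluoromethoxy group. Here is the step as drawn: `C/[N:3]=[N+:9](\C)[N-:6]C(=O)C(F)(F)F.C/[CH:4]=[CH:8]/OC(F)(F)F>>C[N:3]1[N:9](C)[N:6](C(=O)C(F)(F)F)[C@H:8](OC(F)(F)F)[C@H:4]1C`

As drawn, from left to right, this step is a 1,3-dipolar cycloaddition of an azimine to an alkene.

You can read the bond changes straight off the drawing. N3-C4 forms and N6-C8 forms. N3-N9 drops to a single bond and C4-C8 drops to a single bond. The product holds a five-membered ring of three nitrogens and two carbons.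

What would you expect from the structures alone? The forecaster reasoned that the oxygen lone pair pushes density onto C4. It thought the trifluoromethyl group weakens that push. The forecaster judged that the trifluoroacetyl group would lower the dipole's occupied orbital. It argued that azimines have a small gap between their frontier orbitals, and that they should react readily. For the energy of reaction, the forecaster reasoned that two new single bonds replace two pi bonds, and that this should release energy. It thought the five ring substituents would take some of that back.

Now for the numbers, and first the convention: unless something else is named, an energy here is an electronic energy at ωB97M-V/def2-TZVP on geometries from B3LYP-D3(BJ)/def2-SVP in the gas phase, and a barrier is counted from the separated molecules. The path computed for this step runs through the endo saddle point. Endo and exo go by the alkene's methyl group here, and not by its ether group. The step faces a 17.9 kcal/mol barrier in electronic energy above the separated molecules at ωB97M-V/def2-TZVP//B3LYP-D3(BJ)/def2-SVP in the gas phase. The blind forecast of 17.0 kcal/mol for the barrier in electronic energy above the separated molecules at ωB97M-V/def2-TZVP//B3LYP-D3(BJ)/def2-SVP in the gas phase was 0.9 kcal/mol too low, which counts as a hit.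

What changes with the kind of energy? Zero-point energy is the vibrational energy that a molecule keeps even at absolute zero. Add it and you have a 19.5 kcal/mol barrier in electronic energy with zero-point energy above the separated molecules at ωB97M-V/def2-TZVP//B3LYP-D3(BJ)/def2-SVP in the gas phase. Enthalpy comes next, with an 18.7 kcal/mol barrier in enthalpy above the separated molecules at ωB97M-V/def2-TZVP//B3LYP-D3(BJ)/def2-SVP in the gas phase. The harmonic treatment of free energy gives a 34.8 kcal/mol barrier in free energy (harmonic, 1 atm) above the separated molecules at ωB97M-V/def2-TZVP//B3LYP-D3(BJ)/def2-SVP in the gas phase. Treat the low modes after Grimme and you reach a 35.1 kcal/mol barrier in free energy (low modes after Grimme, 1 atm) above the separated molecules at ωB97M-V/def2-TZVP//B3LYP-D3(BJ)/def2-SVP in the gas phase. Now take the standard state, where the harmonic route has a 32.9 kcal/mol barrier in free energy (harmonic, 1 M) above the separated molecules at ωB97M-V/def2-TZVP//B3LYP-D3(BJ)/def2-SVP in the gas phase. The Grimme route has a 33.2 kcal/mol barrier in free energy (low modes after Grimme, 1 M) above the separated molecules at ωB97M-V/def2-TZVP//B3LYP-D3(BJ)/def2-SVP in the gas phase.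

Where do you start counting? Everything so far has its zero at the separated molecules. The two partners also form a complex, and from there the step has a 20.5 kcal/mol barrier in electronic energy above the complex of the two partners at ωB97M-V/def2-TZVP//B3LYP-D3(BJ)/def2-SVP in the gas phase. The Grimme route from that complex has a 23.5 kcal/mol barrier in free energy (low modes after Grimme, 1 M) above the complex of the two partners at ωB97M-V/def2-TZVP//B3LYP-D3(BJ)/def2-SVP in the gas phase. Counted from the complex of the two partners the barrier in electronic energy at B3LYP-D3(BJ)/def2-SVP in the gas phase is 6.0 kcal/mol higher than counted from the separated molecules. The depth of the complex is no sharp number here: in a double-zeta basis close partners borrow each other's basis functions, and that lowers both the complex and the transition state by a few kcal/mol against the separated molecules.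

Where does the step lead? The path shows a reaction energy in electronic energy between the minima at the two ends of the path at B3LYP-D3(BJ)/def2-SVP in the gas phase that comes to -29.6 kcal/mol. The calculation shows a reaction energy in electronic energy between the minima at the two ends of the path at ωB97M-V/def2-TZVP//B3LYP-D3(BJ)/def2-SVP in the gas phase that comes to -32.1 kcal/mol. The two sides have a reaction energy in electronic energy between the separate, relaxed molecules of the two sides at ωB97M-V/def2-TZVP//B3LYP-D3(BJ)/def2-SVP in the gas phase that comes to -46.5 kcal/mol. The blind forecast of -33.0 kcal/mol for the reaction energy in electronic energy between the separate, relaxed molecules of the two sides at ωB97M-V/def2-TZVP//B3LYP-D3(BJ)/def2-SVP in the gas phase was 13.5 kcal/mol too high.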